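`C[S@@:7](=[O:3])[CH2:2][CH2:5]C=O>>C[S:7][OH:3].O=C[CH:5]=[CH2:2]`

`CN(C)C(=O)[CH2:5][CH2:2][S@@:7](C)=[O:3]>>CN(C)C(=O)[CH:5]=[CH2:2].C[S:7][OH:3]`

Taken from left to right as drawn, each of the two reactions is a sulfoxide syn elimination.

What the formyl member and the dimethylcarbamoyl member share is the reacting stretch: a methyl group and O3 on S7, S7 bonded to C2, C2 bonded to C5, and H5 on C5. The left-hand side of each is one molecule, a sulfoxide. The right-hand side of each is two molecules. One is the same small molecule for both members, a chain of methyl group, S7, O3 and H5. The other is an alkene whose two alkene carbons are C2 and C5, with C2 as the methylene end. New on the right-hand side is the H5-O3 bond, and C5-C2 rises to a double bond while S7-O3 drops to a single bond. Gone are H5-C5 and C2-S7. The one group changed is the group on C5: a formyl group in the formyl member, a dimethylcarbamoyl group, with its two methyl groups on nitrogen, in the dimethylcarbamoyl member. On the left-hand side it sits on C5, an atom whose bonds change, and next to C2. On the right-hand side it sits on the same atom, C5, now an alkene carbon, and the small molecule carries none of it.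

Neither the kind of energy nor the level changes: each number is an electronic reaction energy at B3LYP-D3(BJ)/def2-SVP; both reaction energies are defined alike: the difference between the separate, relaxed molecules of the two sides, with the left-hand side subtracted; the four numbers rest on the structures optimised in the gas phase; reaction energies are ranked with their signs, the more negative being the lower, and not ranked at 1.0 kcal/mol or less apart.

The formyl member's reaction energy in the gas phase amounts to 11.4 kcal/mol, the dimethylcarbamoyl member's to 16.4 kcal/mol, so that the formyl member lies 5.0 kcal/mol lower.

For the reaction energy in a conductor-like polarizable continuum model of acetonitrile the calculation returns 10.9 kcal/mol for the formyl member and 14.1 kcal/mol for the dimethylcarbamoyl member: a difference of 3.2 kcal/mol, and the formyl member lies lower.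

The difference, the dimethylcarbamoyl member's reaction energy less the formyl member's, is what a formal exchange would cost or give: the dimethylcarbamoyl member's reaction forwards together with the formyl member's backwards.

The formyl member's reaction energy shifts by -0.5 kcal/mol between the gas phase and the conductor-like model of acetonitrile; the dimethylcarbamoyl member's shifts by -2.3 kcal/mol; the difference was +5.0 kcal/mol and becomes +3.2 kcal/mol: a change of 1.8 kcal/mol.

From 76 reactions of this class 80 pairs were formed and counted: by size, reaction energies shift by 0.8 kcal/mol in the median and differences change by 0.9 kcal/mol; eight in ten differences change by no more than 1.9 kcal/mol; a lower member can be named in the gas phase in 46 pairs: in the conductor-like model of acetonitrile the same member is lower in 37, the other in none, and the call is too close in 9; this pair is one of the pairs counted for the class.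

If a further pair from the class is to be judged, carry the difference in the gas phase over unchanged; eight times out of ten the difference in the conductor-like model of acetonitrile lies within 1.9 kcal/mol of that; of the 46 ranked pairs the ranking survives in 37; in this class one reaction energy alone shifts no more than a difference changes: 0.8 kcal/mol against 0.9 kcal/mol in the median; what is measured is the change of medium, not the error of the continuum model.

For this pair the rule is off by 1.8 kcal/mol, a miss within the 1.9 kcal/mol that covers eight pairs in ten; and the formyl member keeps the lower reaction energy from the gas phase to the conductor-like model of acetonitrile.

How often such an estimate holds was counted on some computed cases of the class; for further cases it may hold less often.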